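`[CH2:9]=[S+:1][O-:5].C/[CH:7]=[CH:3]\C(F)(F)F>>C[C@H:7]1[O:5][S:1][CH2:9][C@H:3]1C(F)(F)F`

`[CH2:9]=[S+:1][O-:5].C/[CH:7]=[CH:3]\c1ccncc1>>C[C@@H:7]1[O:5][S:1][CH2:9][C@@H:3]1c1ccncc1`

The two reactions drawn here belong to one class: read from left to right, each is a 1,3-dipolar cycloaddition of a sulfine (a thiocarbonyl oxide) to an alkene.

The single change between the two structures is the group on C3: the trifluoromethyl member has a carbon bearing three fluorines there, and the 4-pyridyl member has a pyridine ring, joined through the ring carbon opposite its nitrogen. The sulfine is the same in both. Its methylene end, C9, is double-bonded to S1; S1 carries a formal positive charge and a single bond to O5, which carries a formal negative charge. Each alkene has its double bond between C3 and C7, with a methyl group on C7 and the varied group on C3, both drawn on one side of that double bond. In both reactions two new bonds form: C9-C3 joins the methylene end of the sulfine to the alkene, and O5-C7 joins the sulfine oxygen to the other alkene carbon. C9-S1 drops to a single bond, and so does C3-C7. No bond breaks as drawn. The varied group stands directly on C3, an atom that gains a bond. Each product is a neutral five-membered ring of O5, S1, C9, C3 and C7, with the methyl group on C7 and the varied group on C3.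

A barrier means, for both members, the height above the separated molecules; the geometries come from B3LYP-D3(BJ)/def2-SVP for both levels; the numbers compared are electronic energies in the gas phase; at 1.0 kcal/mol or less a gap counts as too close to call.

At B3LYP/def2-SVP the barrier is 14.6 kcal/mol for the trifluoromethyl member and 17.4 kcal/mol for the 4-pyridyl member; the gap is 2.8 kcal/mol, and the lower barrier is the trifluoromethyl member's.

The trifluoromethyl member's barrier stands at 6.5 kcal/mol and the 4-pyridyl member's at 8.2 kcal/mol at B3LYP-D3(BJ)/def2-SVP; the gap is 1.7 kcal/mol, and the lower barrier is the trifluoromethyl member's.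

The barriers move by -8.1 kcal/mol for the trifluoromethyl member and by -9.2 kcal/mol for the 4-pyridyl member between B3LYP/def2-SVP and B3LYP-D3(BJ)/def2-SVP; the gap, the 4-pyridyl member's barrier less the trifluoromethyl member's, goes from +2.8 kcal/mol to +1.7 kcal/mol: a move of 1.1 kcal/mol.

Among 436 counted pairs that 356 reactions of the class form, by size, the median move is 10.2 kcal/mol for a barrier and 0.6 kcal/mol for a gap, and eight gaps of ten move by 1.1 kcal/mol or less; among the 280 pairs with a called gap at B3LYP/def2-SVP the order is the same at B3LYP-D3(BJ)/def2-SVP for 250, the other way round for none and too close to call for 30; the count takes in this pair too.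

Should a further pair of this class come up, what the gap is at B3LYP/def2-SVP serves as the estimate at B3LYP-D3(BJ)/def2-SVP, and eight of ten stay within 1.1 kcal/mol of that; a barrier by itself moves by 10.2 kcal/mol in the median, at least twice as far as a gap (0.6 kcal/mol); these numbers are on the change of level alone, not on how true either level is.

The gap of this pair moves by 1.1 kcal/mol, which lies within the 1.1 kcal/mol that covers eight cases of ten; the pair's order holds: the trifluoromethyl member has the lower barrier at B3LYP/def2-SVP and at B3LYP-D3(BJ)/def2-SVP.

How often such an estimate holds was counted on some computed cases of the class; for further cases it may hold less often.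

Oxidised sulfur needs a larger basis than def2-SVP. With the geometries unchanged, a better level, ωB97M-V/def2-TZVP, gives barriers of 17.8 kcal/mol for the trifluoromethyl member and 19.1 kcal/mol for the 4-pyridyl member.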